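A: Start with what the forecaster had in view. It saw the two drawn structures, the bonds that change, the level and the medium. It saw no number from the calculation.

B: And the structures themselves?

A: The reactant is `CO[C:3](=[CH2:6])[O:8][CH2:7]/[CH:1]=[CH:9]/C1OCCO1`, the product `CO[C:3]([CH2:6][C@@H:9](C1OCCO1)[CH:1]=[CH2:7])=[O:8]`. C3 carries a methoxy group, the methylene end C6 and the oxygen O8. O8 is tied to C7, C7 to C1, and C1 to C9, which bears the five-membered dioxolane ring.

B: Read the changes off for me.

A: C6-C9 forms and O8-C7 breaks. C3-O8 rises to a double bond, and C7-C1 rises to a double bond. C6-C3 drops to a single bond, and C1-C9 drops to a single bond. C3 ends as the carbon of an ester group, and C1 and C7 end as a vinyl group.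

B: The reacting atoms are C6, C3, O8, C7, C1 and C9. What did the forecaster make of them?

A: The forecaster pictured a chair of these six atoms. It reasoned that the methoxy group on C3 would feed the developing carbonyl and support the charge separation as O8 leaves C7. The barrier should therefore come out below that of an unsubstituted allyl vinyl ether.

B: And the two distances?

A: The forecaster argued that the breaking carbon-oxygen bond would be stretched further than usual. It thought that the forming carbon-carbon bond would still be long, since the oxygen would already have much of its carbonyl character. The dioxolanyl group on C9 was expected to keep that forming bond long as well.

B: Where on the path would the saddle point lie?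

A: The forecaster reasoned that the chair would require both bonds to be partly developed. Its committed guess was a central transition state.

B: Then to the calculation, geometry before energy. What shape does the saddle point have?

A: The reacting atoms form a ring of six atoms in a chair, and the path has a single stage.

B: How long is the new carbon-carbon contact there?

A: The optimised saddle point has C6-C9 at 2.43 Å at the transition state, and the finished bond is C6-C9 at 1.54 Å at the product end of the path. On that distance, the blind forecast of 2.32 Å for C6-C9 at the transition state came out 0.11 Å too short, which counts as a hit.

B: Now the bond to oxygen.

A: It starts as O8-C7 at 1.44 Å at the reactant end of the path and the saddle point shows O8-C7 at 1.83 Å at the transition state. The forecast of 2.02 Å for O8-C7 came out 0.19 Å too long.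

B: Lengths are one gauge. What about bond orders?

A: A word on terms: by bond order is meant the Wiberg bond order in the IAO basis, by charge the IAO charge, at B3LYP-D3(BJ)/def2-SVP. The calculation finds a C6-C9 bond order of 0.25 at the transition state and an O8-C7 bond order of 0.51.

B: And the four bonds that only shift their order?

A: On the oxygen side there are a C3-O8 bond order of 1.30 and a C6-C3 bond order of 1.50. On the allyl side there are a C7-C1 bond order of 1.31 and a C1-C9 bond order of 1.58.

B: Do the charges move on the atoms at the bond that breaks?

A: O8 goes from a charge of -0.37 e on O8 at the reactant end of the path to a charge of -0.43 e on O8 at the transition state. C7 goes from a charge of -0.04 e on C7 at the reactant end of the path to a charge of -0.11 e on C7 at the transition state.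

B: Put the bond orders as progress along each bond's own change.

A: C6-C9 stands at 26% of its change in bond order, and O8-C7 stands at 44% of its change in bond order. For the pair, the two forming and breaking bonds have made 35% of their change in bond order on average.

B: What does that say about the position of the saddle point?

A: Regarding position, the blind forecast that the transition state would be central does not hold: the transition state is early.

B: That leaves the energies. Under which convention?

A: The convention once: what follows is electronic energy at ωB97M-V/def2-TZVP on geometries from B3LYP-D3(BJ)/def2-SVP in the gas phase wherever nothing else is named, with each barrier counted from the reactant at its lowest located minimum. Across the whole step the computed result is a -37.7 kcal/mol reaction energy in electronic energy between the separate, relaxed molecules of the two sides at ωB97M-V/def2-TZVP//B3LYP-D3(BJ)/def2-SVP in the gas phase.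

B: How high is the climb to the chair?

A: The saddle point stands at a 24.5 kcal/mol barrier in electronic energy above the reactant at its lowest located minimum at ωB97M-V/def2-TZVP//B3LYP-D3(BJ)/def2-SVP in the gas phase. As to that height, the blind forecast of 22.5 kcal/mol for the barrier in electronic energy above the reactant at its lowest located minimum at ωB97M-V/def2-TZVP//B3LYP-D3(BJ)/def2-SVP in the gas phase came out 2.0 kcal/mol too low, which counts as a hit.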